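Which bonds have to be made and broken, by their atom labels, in `[CH:6]#[N+:1][CH2-:7].CC(C)N(C)[C:4]#[N:8]>>CC(C)N(C)[C:4]1=[N:8][CH2:7][N:1]=[CH:6]1`?

The step drawn here, read from left to right, is a 1,3-dipolar cycloaddition of a nitrile ylide to a cyano group. Two bonds form, C6-C4 and C7-N8. The drawing marks no bond as breaking.

What do the two ends of the ylide carry? C6 bears one hydrogen and a triple bond to N1, and N1 carries the formal positive charge. N1 is singly bonded to C7, a methylene end that carries the formal negative charge.

What sits on the cyano group? Its carbon, C4, is bonded to an amine nitrogen, and that nitrogen bears a methyl group and an isopropyl group. C4-N8 is drawn as a triple bond, and N8 has no other neighbour.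

What is new in the product? It has a five-membered ring of C4, N8, C7, N1 and C6, and it has no formal charges. C4 now bears a double bond to N8, and C6 a double bond to N1, while C7 is a methylene group between N8 and N1.

The geometries come from B3LYP-D3(BJ)/def2-SVP; the barriers, electronic energies in the gas phase, count from the separated molecules. At B3LYP-D3(BJ)/def2-SVP this step's barrier is 6.7 kcal/mol, at ωB97M-V/def2-TZVP 9.1 kcal/mol: a move by +2.4 kcal/mol. That move has a median of +2.5 kcal/mol in its class (34 steps computed alike) and runs from +1.9 kcal/mol to +3.0 kcal/mol in eight of ten: this step lies inside that span. On a next step computed alike the B3LYP-D3(BJ)/def2-SVP barrier and the class's median together estimate the barrier that ωB97M-V/def2-TZVP would give, allowance 0.6 kcal/mol: eight of ten or more of the counted steps lay inside. The bare distance between this step's two barriers is 2.4 kcal/mol; the sum with the median, 9.2 kcal/mol, is 0.1 kcal/mol off, within the allowance. The 34 steps counted include this step.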